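In `Br[C:4]#[N+:7][O-:3]` the bromine sits on C4, C4 is bonded to N7, and N7 carries O3, the terminal oxygen with the formal negative charge. N7 bears the formal positive charge. The partner, `CO[C:2]1=[CH:9]CCC1=O`, holds the double bond C2-C9 in a five-membered ring. C2 bears the methoxy group and is bonded to the ring carbonyl carbon, while C9 bears one hydrogen and is bonded to a ring methylene.

The three-atom chain of the nitrile oxide can add across C2-C9 in two ways. On path 1, C4-C2 forms and O3-C9 forms, giving `CO[C@:2]12C(=O)CC[C@H:9]1[O:3][N:7]=[C:4]2Br`. On path 2, C4-C9 forms and O3-C2 forms, giving `CO[C@@:2]12[O:3][N:7]=[C:4](Br)[C@@H:9]1CCC2=O`. On this second path C2 ends up bearing two oxygens, that of the methoxy group and O3. In each case C2-C9 drops to a single bond, C4-N7 drops from a triple to a double bond, and the reacting atoms form a ring of five atoms at the transition state.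

The forecaster reasoned that C2 would be the more encumbered alkene carbon, with the methoxy group and the carbonyl beside it. It reasoned that C4 with its bromine would make the worst contacts at C2, and that the slim O3 would tolerate that site far better. The forecaster argued that the methoxy group would push electron density onto C9, and that bromine would make C4 the most electrophilic site of the nitrile oxide. The forecaster inferred that the natural pairing would be C4 with C9 and O3 with C2. The forecaster thought that the carbonyl group alone would pull the other way, but that its influence would be partly cancelled. The forecaster expected that path 2 would have the lower barrier. The forecaster reasoned that both paths would be concerted and asynchronous, and that this would limit the gap between their barriers. A figure for that gap was guessed as well.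

What follows is electronic energy at ωB97M-V/def2-TZVP on geometries from B3LYP-D3(BJ)/def2-SVP in the gas phase wherever nothing else is named, with each barrier counted from the separated molecules. On the ordering of the two barriers, the blind forecast that path 2 would have the lower barrier holds: the barrier in electronic energy above the separated molecules at ωB97M-V/def2-TZVP//B3LYP-D3(BJ)/def2-SVP in the gas phase on path 2, 8.8 kcal/mol, is lower than that on path 1, 12.0 kcal/mol. The blind forecast of 3.0 kcal/mol for the gap by which path 2 would lie below the other, both barriers taken in electronic energy above the separated molecules at ωB97M-V/def2-TZVP//B3LYP-D3(BJ)/def2-SVP in the gas phase, came out 0.2 kcal/mol too small, which counts as a hit.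

What do the two saddle points look like? The bond orders are of Wiberg's kind, in the IAO basis, at B3LYP-D3(BJ)/def2-SVP. For the first fork, the optimised structure has lengths of 2.24 Å for C4-C2 and 2.24 Å for O3-C9 at the transition state of path 1. As for bond order, C4-C2 has covered 27% of the way to its product bond order, and O3-C9 has covered 28% of the way to its product bond order. By both length and bond order, path 1 is more nearly synchronous than the forecaster expected. The second fork shows lengths of 2.26 Å for C4-C9 and 2.67 Å for O3-C2 at the transition state of path 2. Here C4-C9 has covered 25% of the way to its product bond order, and O3-C2 has covered 10% of the way to its product bond order. The transition state is early in both paths.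

Path 2 is favoured over path 1, of the paths computed. Set side by side, the barrier in electronic energy above the separated molecules at ωB97M-V/def2-TZVP//B3LYP-D3(BJ)/def2-SVP in the gas phase of path 2 lies 3.2 kcal/mol below that of path 1. On the product side, the reaction energy in electronic energy between the separate, relaxed molecules of the two sides at ωB97M-V/def2-TZVP//B3LYP-D3(BJ)/def2-SVP in the gas phase on path 2, -54.7 kcal/mol, is lower than that on path 1, -48.3 kcal/mol. Last comes the same comparison of barriers from the geometry optimisation, where the barrier in electronic energy above the separated molecules at B3LYP-D3(BJ)/def2-SVP in the gas phase on path 2, 1.4 kcal/mol, is lower than that on path 1, 7.0 kcal/mol.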